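A: Read the groups off the drawing, `[OH+]=C(/[CH:4]=[CH:8]/F)/[CH:5]=[CH:3]/Cl>>OC1=[CH:5][C@H:3](Cl)[C@@H:8](F)[CH+:4]1`: fluorine sits on C8, chlorine on C3, and each of these two carbons carries one hydrogen. The hydroxyl group stands on the central carbon, the one joined to both C4 and C5. On the left the positive charge is drawn on that oxygen; on the right it is drawn on C4.

B: So there are two arms, each with a carbon-carbon double bond, and the halogens sit at their outer ends. What has to change?

A: C8-C3 forms. C8-C4 drops to a single bond, and so does C5-C3. In the product the hydroxyl carbon is doubly bonded to C5, and its bond to oxygen has dropped from double to single. The product as drawn holds a five-membered ring.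

As drawn, from left to right, this step is a Nazarov cyclisation.

B: Two questions stay open, then. How far along is the new bond at the saddle point, and what happens to the two arms by then? Start with the distance.

A: The optimised saddle point has C8-C3 at 1.92 Å at the transition state, and the other end of the path has C8-C3 at 1.58 Å at the product end of the path. For the next part, the bond orders are of Wiberg's kind, in the IAO basis and the charges are IAO charges, at B3LYP-D3(BJ)/def2-SVP.

B: How far has the new bond come in those terms?

A: C8-C3 has made 56% of its change in bond order at the transition state, with a C8-C3 bond order of 0.51. The arms at that point show a C8-C4 bond order of 1.26 and a C5-C3 bond order of 1.30.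

B: Where does that put the saddle point on the path, and is there any intermediate stop along it?

A: The saddle point is central, and the path runs in one stage.

B: The two carbons that join bear different halogens. What charge does each one carry, and what becomes of it on the way up?

A: The calculation places 0.28 e on C8 at the reactant end of the path and 0.24 e on C8 at the transition state. At the other end of the new bond stand -0.06 e on C3 at the reactant end of the path and -0.11 e on C3 at the transition state.

B: Now the energies. How high is the climb?

A: Energies are given in free energy (harmonic, 1 M) at ωB97M-V/def2-TZVP//B3LYP-D3(BJ)/def2-SVP in the gas phase, unless something else is named, and a barrier is counted from the minimum at the reactant end of the path. The calculation gives a barrier in free energy (harmonic, 1 M) above the minimum at the reactant end of the path at ωB97M-V/def2-TZVP//B3LYP-D3(BJ)/def2-SVP in the gas phase that comes to 22.0 kcal/mol.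

B: And where does the step end?

A: It ends with a reaction energy of 15.5 kcal/mol in free energy (harmonic, 1 M) between the minima at the two ends of the path at ωB97M-V/def2-TZVP//B3LYP-D3(BJ)/def2-SVP in the gas phase.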